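Let us start with what is drawn. The furan `Br[c:9]1[cH:5][cH:4]o[cH:2]1` carries bromine on C9, and C9 stands next to C2, one of the two ring carbons that take on a new bond. Its partner `CO/[CH:8]=[CH:7]/C=O` has a formyl group on C7 and a methoxy group on C8, and in the other reaction `CC/[CH:8]=[CH:7]/C=O` puts an ethyl group on C8 in place of the methoxy group. Written out for the methoxy member, the whole reaction is `Br[c:9]1[cH:5][cH:4]o[cH:2]1.CO/[CH:8]=[CH:7]/C=O>>CO[C@@H:8]1[C@H:2]2O[C@H:4]([CH:5]=[C:9]2Br)[C@H:7]1C=O`. Two bonds form, C4-C7 and C2-C8, while C7-C8, C2-C9 and C4-C5 drop to single bonds, and the drawn product has its double bond at C5-C9, with the bromine still on C9. So the one change we have made sits directly on a reacting atom: C8 gains a bond, and C7 beside it carries the formyl group.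

What should that change do? The forecaster reasoned that the furan would supply electrons and that the aldehyde-bearing alkene would accept them. It argued that whatever sits on C8 would be conjugated with the carbonyl group through the double bond, and that a donor there would blunt the electron deficiency driving the reaction. The forecaster pictured the ethyl group as a weak donor. The forecaster thought the methoxy group would be a strong lone-pair donor, one that should worsen the frontier-orbital match with the furan. It reasoned that the oxygen would also make C8 less willing to accept the new bond from C2. The forecaster concluded that the methoxy member would have the higher barrier and the ethyl member the lower one, and it guessed a definite size for the gap.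

Unless something else is named, barriers are counted from the separated molecules and given in electronic energy, in the gas phase, at ωB97M-V/def2-TZVP//B3LYP-D3(BJ)/def2-SVP. Each member's transition state is the exo one; the endo paths are not compared here. On the ranking of the pair, the blind forecast that the ethyl member would have the lower barrier holds: the barrier in electronic energy above the separated molecules at ωB97M-V/def2-TZVP//B3LYP-D3(BJ)/def2-SVP in the gas phase for the methoxy member, 25.2 kcal/mol, is higher than that for the ethyl member, 20.6 kcal/mol. The blind forecast of 2.5 kcal/mol for the gap by which the ethyl member would lie below the other, both barriers taken in electronic energy above the separated molecules at ωB97M-V/def2-TZVP//B3LYP-D3(BJ)/def2-SVP in the gas phase, came out 2.1 kcal/mol too small. For the pair on the board, the barrier in electronic energy above the separated molecules at ωB97M-V/def2-TZVP//B3LYP-D3(BJ)/def2-SVP in the gas phase of the methoxy member lies 4.6 kcal/mol above that of the ethyl member. Before we leave the energies, we set a second pair of barriers beside these: the barrier in electronic energy above the separated molecules at B3LYP-D3(BJ)/def2-SVP in the gas phase for the ethyl member, 16.2 kcal/mol, is lower than that for the methoxy member, 21.7 kcal/mol.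

Now we look at the transition states, taking the new bonds one at a time. The varied group sits on C8, and the bond to ask about next is C2-C8, which reaches that carbon. By bond order is meant the Wiberg bond order in the IAO basis, at B3LYP-D3(BJ)/def2-SVP. In the optimised structures, C2-C8 at the transition state of the methoxy member, 1.97 Å, is longer than that bond at the transition state of the ethyl member, 1.93 Å. On progress along that bond, the share of its change in bond order that C2-C8 has made at the transition state of the ethyl member, 57%, and that at the transition state of the methoxy member, 57%, are about the same. Then comes C4-C7, the new bond at the carbon with the formyl group. In the same structures, C4-C7 at the transition state of the methoxy member, 2.26 Å, is shorter than that bond at the transition state of the ethyl member, 2.41 Å, and the share of its change in bond order that C4-C7 has made at the transition state of the ethyl member, 29%, is smaller than that at the transition state of the methoxy member, 37%.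

Each member also has its own pair of new bonds to compare. C4-C7 at the transition state of the methoxy member, 2.26 Å, is longer than C2-C8, 1.97 Å, and C2-C8 is further along than C4-C7 at the transition state of the methoxy member. Turning to the ethyl member, C2-C8 at the transition state of the ethyl member, 1.93 Å, is shorter than C4-C7, 2.41 Å, and at the transition state of the ethyl member, C2-C8 is further along than C4-C7. As for position on the path, the transition state is central in both members.

Where does each step end? In the calculation, the reaction energy in electronic energy between the separate, relaxed molecules of the two sides at ωB97M-V/def2-TZVP//B3LYP-D3(BJ)/def2-SVP in the gas phase for the ethyl member, -13.3 kcal/mol, is lower than that for the methoxy member, -6.8 kcal/mol.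

Does the C4-C7 distance at the transition state go along with the barrier here?

In this pair the lower barrier in electronic energy above the separated molecules at ωB97M-V/def2-TZVP//B3LYP-D3(BJ)/def2-SVP in the gas phase goes with the longer C4-C7 distance at the transition state.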